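Start with what hangs on the reacting atoms in `CC(C)(C)[C@H:2]([CH:9]=[CH2:3])[O:1][C:5](C)=[CH2:4]`. C2 carries a tert-butyl group, the ether oxygen O1 and the vinyl group made of C9 and C3. O1 is bonded on its other side to C5, which bears a methyl group and a double bond to the terminal methylene C4. So an allyl unit and a vinyl ether unit share one oxygen, and the two free ends, C3 and C4, are both unsubstituted methylene carbons.

The product `CC(C)(C)/[CH:2]=[CH:9]/[CH2:3][CH2:4][C:5](C)=[O:1]` tells which bonds have to change. C4-C3 forms, joining the two methylene ends. O1-C2 breaks, releasing the oxygen from the carbon that bears the tert-butyl group. C5-O1 rises to a double bond and becomes the carbonyl of a methyl ketone, while C4-C5 drops to a single bond. On the allyl side, C2-C9 rises to a double bond and C9-C3 drops to a single bond, which leaves the alkene next to the tert-butyl group, drawn trans.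

At the saddle point the reacting atoms O1, C2, C9, C3, C4 and C5 form a ring of six atoms, and its shape is a chair.

How high is the climb to that chair, and how far does the number depend on the level that is asked? What does the step give back once the ketone is made? A convention is needed before any energy: the level is B3LYP-D3(BJ)/def2-SVP in the gas phase and the energies are given in electronic energy, unless something else is named; a barrier is counted from the reactant at its lowest located minimum.

The optimisation itself yields a 24.8 kcal/mol barrier in electronic energy above the reactant at its lowest located minimum at B3LYP-D3(BJ)/def2-SVP in the gas phase. For the ketone against the ether, the same treatment returns a -19.0 kcal/mol reaction energy in electronic energy between the separate, relaxed molecules of the two sides at B3LYP-D3(BJ)/def2-SVP in the gas phase.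

The saddle point and the minima on both sides stay as optimised, and the energy is taken anew on them. To begin, in electronic energy in the gas phase, the change from B3LYP-D3(BJ)/def2-SVP to PBE0-D3(BJ)/def2-SVP//B3LYP-D3(BJ)/def2-SVP raises the barrier, counted from the reactant at its lowest located minimum, by 2.8 kcal/mol. Then, in electronic energy in the gas phase, the change from B3LYP-D3(BJ)/def2-SVP to PBE0-D3(BJ)/def2-TZVP//B3LYP-D3(BJ)/def2-SVP raises the barrier, counted from the reactant at its lowest located minimum, by 1.7 kcal/mol.

Next in line, in electronic energy in the gas phase, the change from B3LYP-D3(BJ)/def2-SVP to M06-2X/6-311+G(d,p)//B3LYP-D3(BJ)/def2-SVP raises the barrier, counted from the reactant at its lowest located minimum, by 5.9 kcal/mol. Two shifts remain, and as for the one, in electronic energy in the gas phase, the change from B3LYP-D3(BJ)/def2-SVP to ωB97X-D/def2-TZVP//B3LYP-D3(BJ)/def2-SVP raises the barrier, counted from the reactant at its lowest located minimum, by 5.8 kcal/mol. As for its partner, in electronic energy in the gas phase, the change from B3LYP-D3(BJ)/def2-SVP to ωB97M-V/def2-TZVP//B3LYP-D3(BJ)/def2-SVP raises the barrier, counted from the reactant at its lowest located minimum, by 5.7 kcal/mol.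

What do the absolute barriers look like side by side? In the calculation, the barrier in electronic energy above the reactant at its lowest located minimum in the gas phase, always with the saddle point and the minima on both sides as optimised at B3LYP-D3(BJ)/def2-SVP, comes to 24.8 kcal/mol at B3LYP-D3(BJ)/def2-SVP, 30.7 kcal/mol at M06-2X/6-311+G(d,p), 27.6 kcal/mol at PBE0-D3(BJ)/def2-SVP, 26.5 kcal/mol at PBE0-D3(BJ)/def2-TZVP, 30.5 kcal/mol at ωB97M-V/def2-TZVP and 30.5 kcal/mol at ωB97X-D/def2-TZVP.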